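Looking at `FC(F)[CH2:1][OH:8].N#Cc1cccc(C[CH:5]=[O:9])c1>>FC(F)[CH:1]=[O:8].N#Cc1cccc(C[CH2:5][OH:9])c1`, the forecaster thought that a step with no metal or acid to polarise the carbonyl group should be costly. As drawn, from left to right, this step is an uncatalysed transfer of two hydrogens from an alcohol to a carbonyl group. Partner A is `[OH:8][CH2:1]C(F)F`, which bears C1, H1, H8 and O8, and partner B is `N#Cc1cccc(C[CH:5]=[O:9])c1`, which bears C5 and O9.

In partner A, C1 carries H1 and the oxygen O8, and O8 carries H8. The neighbouring carbon bears two fluorines. In partner B, C5 is the aldehyde carbon, double-bonded to O9, and a methylene group links it to a benzene ring with a cyano group. The drawing asks for four changes: H1-C1 breaks, O8-H8 breaks, H1-C5 forms and H8-O9 forms. Along the way C1-O8 rises to a double bond and C5-O9 drops to a single bond.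

The forecaster pictured all of this as one cyclic move built from C1, O8, H8, O9, C5 and H1. It expected H1 to move as a hydride and H8 as a proton. It reasoned that the hydride would pass between two carbons with poor orbital overlap. It reasoned that the proton would have to cross between the two oxygens during the same move. The forecaster argued that the two fluorines would pull electron density out of the H1-C1 bond. It expected the aldehyde formed from partner A to be destabilised by the same pull. The forecaster concluded that the step would be uphill in free energy. It judged that the ring with the cyano group would help C5 only a little. The forecaster inferred a late transition state from an uphill, strongly polarised hydride move. The geometry should look more like the product pair than the reactant pair. The H1-C1 bond should be well stretched at that point, and H8 should sit largely on O9.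

Now to the calculation, where energies are given in free energy (low modes after Grimme, 1 atm) at ωB97X-D/def2-SVP//B3LYP-D3(BJ)/def2-SVP in the gas phase and a barrier is counted from the complex of the two partners, unless something else is named. How high is the climb? The two partners face a 33.1 kcal/mol barrier at ωB97X-D/def2-SVP//B3LYP-D3(BJ)/def2-SVP in the gas phase, in free energy (low modes after Grimme, 1 atm), above the complex of the two partners. The blind forecast of 40.0 kcal/mol for the barrier in free energy (low modes after Grimme, 1 atm) above the complex of the two partners at ωB97X-D/def2-SVP//B3LYP-D3(BJ)/def2-SVP in the gas phase was 6.9 kcal/mol too high. The step as a whole carries a reaction energy of 10.7 kcal/mol at ωB97X-D/def2-SVP//B3LYP-D3(BJ)/def2-SVP in the gas phase, in free energy (low modes after Grimme, 1 atm), between the minima at the two ends of the path.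

What does the top of the climb look like? The transition state has a single imaginary frequency of 1438i cm-1. Take the carbon side of the move. Partner A starts out with H1-C1 at 1.11 Å at the reactant end of the path, and the transition state has H1-C1 at 1.35 Å at the transition state. The forecast of 1.42 Å for H1-C1 was 0.07 Å too long, which counts as a hit. On the oxygen side, the product end of the path has H8-O9 at 0.97 Å at the product end of the path, and the transition state has H8-O9 at 1.14 Å at the transition state. The forecast of 1.08 Å for H8-O9 was 0.06 Å too short, which counts as a hit. The transition state also has H1-C5 at 1.36 Å and O8-H8 at 1.25 Å.

For a view of the electrons, the bond orders are of Wiberg's kind, in the IAO basis and the charges are IAO charges, at B3LYP-D3(BJ)/def2-SVP. Around H1 the transition state has H1-C1 with a bond order of 0.47 at the transition state and H1-C5 with a bond order of 0.45. Around H8 it has O8-H8 with a bond order of 0.37 and H8-O9 with a bond order of 0.50. The two carbon-oxygen bonds stand with C1-O8 with a bond order of 1.35 and C5-O9 with a bond order of 1.30. What passes between the two molecules? Here partner A has given up 0.16 e of charge at the transition state, and partner B has taken up 0.16 e of charge at the transition state. The aldehyde carbon carries 0.29 e on C5 at the reactant end of the path and 0.16 e on C5 at the transition state.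

How far has each hydrogen got on its way across? At the transition state, H1-C1 and H1-C5 are about equally far along, and at the transition state, H8-O9 and O8-H8 are about equally far along. Along the path the bonds change in one stage. The four forming and breaking bonds have made 53% of their change in bond order on average at the transition state. The blind forecast that the transition state would be late does not hold: the transition state is central.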